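`Cc1ccc([C:8]2=[CH:5][CH2:3][C:4](=[O:9])[CH2:1]2)cc1`

Let us start at the board with the bonds. C3-C4 breaks and C1-C4 breaks, and these are the two single bonds that hold the carbonyl carbon C4 in the ring. We draw the reactant as `Cc1ccc([C:8]2=[CH:5][CH2:3][C:4](=[O:9])[CH2:1]2)cc1`: a five-membered ring made of C8, C5, C3, C4 and C1, with O9 on C4 and the tolyl group on C8. Once C4 is cut free on both sides it leaves with O9 as `[C-:4]#[O+:9]`, and C4-O9 gains triple-bond character in the drawing.

What stays is a chain of four carbons, `Cc1ccc([C:8]([CH:5]=[CH2:3])=[CH2:1])cc1`. C3-C5 rises to a double bond, and C8-C1 rises to a double bond. C5-C8, the ring's double bond, drops to a single bond. The tolyl group remains on C8, now an inner carbon of the open chain. We write the whole step once: `Cc1ccc([C:8]2=[CH:5][CH2:3][C:4](=[O:9])[CH2:1]2)cc1>>Cc1ccc([C:8]([CH:5]=[CH2:3])=[CH2:1])cc1.[C-:4]#[O+:9]`.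

So we have one ring opened and two molecules made from one. What do we want to know? How high is the saddle point above the ring ketone? And how does that height read when the same optimised structures are evaluated at the other levels we have?

We need a convention at this point: what follows is electronic energy at B3LYP-D3(BJ)/def2-SVP in the gas phase wherever nothing else is named, with each barrier counted from the reactant at its lowest located minimum.

Now the heights, with the geometry's own level at the head of the list: the barrier in electronic energy above the reactant at its lowest located minimum in the gas phase, always with the saddle point and the minima on both sides as optimised at B3LYP-D3(BJ)/def2-SVP, comes to 54.6 kcal/mol at B3LYP-D3(BJ)/def2-SVP, 55.7 kcal/mol at M06-2X/6-31G(d) and 57.9 kcal/mol at PBE0-D3(BJ)/def2-TZVP.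

The reaction energies get their own corner of the board. For the geometry's own level we write a reaction energy in electronic energy between the separate, relaxed molecules of the two sides at B3LYP-D3(BJ)/def2-SVP in the gas phase that comes to 32.3 kcal/mol. Next to it comes a reaction energy in electronic energy between the separate, relaxed molecules of the two sides at M06-2X/6-31G(d)//B3LYP-D3(BJ)/def2-SVP in the gas phase that comes to 30.7 kcal/mol. The third entry is a reaction energy in electronic energy between the separate, relaxed molecules of the two sides at PBE0-D3(BJ)/def2-TZVP//B3LYP-D3(BJ)/def2-SVP in the gas phase that comes to 37.3 kcal/mol.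

Last, we set each of the other two levels against the geometry's own, in the same order. For the saddle point, in electronic energy in the gas phase, the change from B3LYP-D3(BJ)/def2-SVP to M06-2X/6-31G(d)//B3LYP-D3(BJ)/def2-SVP raises the barrier, counted from the reactant at its lowest located minimum, by 1.2 kcal/mol. And for the remaining level, in electronic energy in the gas phase, the change from B3LYP-D3(BJ)/def2-SVP to PBE0-D3(BJ)/def2-TZVP//B3LYP-D3(BJ)/def2-SVP raises the barrier, counted from the reactant at its lowest located minimum, by 3.4 kcal/mol. Outside that comparison, ωB97M-V/def2-TZVP, which benchmarks usually find more accurate, gives this step a reaction energy of +26.6 kcal/mol on the same geometries.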